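`CC[C@]1(C(=O)OC)C[C@@H:9]2[N:1]=[N:8][C@H:5]1[CH:4]=[N:7]2`

C5 and C9 each carry one hydrogen and no other substituent. C5 is bonded to a quaternary carbon that bears an ethyl group and a methyl ester group. C9 is bonded to a ring methylene, and that methylene leads to the same quaternary carbon. Three bridges of two atoms each join C5 and C9: the nitrogens N8 and N1, joined by a double bond; C4 and N7, also joined by a double bond; and the quaternary carbon with the methylene. C4 carries one hydrogen, and neither nitrogen of the first bridge carries anything else.

What do these structures say about the step? It is drawn as `CC[C@]1(C(=O)OC)C[C@@H:9]2[N:1]=[N:8][C@H:5]1[CH:4]=[N:7]2>>CC[C@]1(C(=O)OC)C[CH:9]=[N:7][CH:4]=[CH:5]1.[N:8]#[N:1]`. The step drawn here, read from left to right, is a retro-Diels-Alder loss of dinitrogen from the bridged adduct of an azine and an alkene or allene.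

Which bonds have to change? Two bonds break, C5-N8 and N1-C9, and the two nitrogens leave the ring system as dinitrogen. N8-N1, drawn double in the reactant, is the triple bond of dinitrogen in the product. In the ring that stays, C5-C4 rises to a double bond, C9-N7 rises to a double bond, and N7-C4 drops to a single bond. What remains is a six-membered ring that holds N7, and the carbon with the ethyl and ester groups stays quaternary.

On which structures do the energies rest? The saddle point and the minima on both sides were optimised at B3LYP-D3(BJ)/def2-SVP in the gas phase. Each other level here is a single point on those geometries. Energies are given in electronic energy at B3LYP-D3(BJ)/def2-SVP in the gas phase and a barrier is counted from the reactant at its lowest located minimum, unless something else is named.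

What happens to the barrier when those structures are taken to another level? Take the level with the same functional and another basis set. From B3LYP-D3(BJ)/def2-SVP to B3LYP-D3(BJ)/6-31G(d)//B3LYP-D3(BJ)/def2-SVP the barrier, counted from the reactant at its lowest located minimum, moves by 0.2 kcal/mol: the two values count as about the same; both barriers are in electronic energy in the gas phase. Now take the level with another functional and another basis set. From B3LYP-D3(BJ)/def2-SVP to M06-2X/6-311+G(d,p)//B3LYP-D3(BJ)/def2-SVP the barrier, counted from the reactant at its lowest located minimum, rises by 2.3 kcal/mol; both barriers are in electronic energy in the gas phase.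

How high is the barrier at each of the three levels? Keeping the structures of the saddle point and of the minima on both sides as B3LYP-D3(BJ)/def2-SVP gave them, the barrier in electronic energy above the reactant at its lowest located minimum in the gas phase is 8.1 kcal/mol at B3LYP-D3(BJ)/def2-SVP, 7.9 kcal/mol at B3LYP-D3(BJ)/6-31G(d) and 10.4 kcal/mol at M06-2X/6-311+G(d,p).

What energy separates the two sides of the reaction, at the same three levels? The geometry's own level opens with a -30.4 kcal/mol reaction energy at B3LYP-D3(BJ)/def2-SVP in the gas phase, in electronic energy, between the separate, relaxed molecules of the two sides. Next stands a -28.4 kcal/mol reaction energy at B3LYP-D3(BJ)/6-31G(d)//B3LYP-D3(BJ)/def2-SVP in the gas phase, in electronic energy, between the separate, relaxed molecules of the two sides. The series closes with a -34.3 kcal/mol reaction energy at M06-2X/6-311+G(d,p)//B3LYP-D3(BJ)/def2-SVP in the gas phase, in electronic energy, between the separate, relaxed molecules of the two sides.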